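`C[Se@:6](=[O:7])[CH2:5][CH2:9]C#N`

Five atoms make up the ring in which everything happens: H9, C9, C5, Se6 and O7. The whole step is `C[Se@:6](=[O:7])[CH2:5][CH2:9]C#N>>C[Se:6][OH:7].N#C[CH:9]=[CH2:5]`. In the reactant `C[Se@:6](=[O:7])[CH2:5][CH2:9]C#N` the oxygen O7 sits on selenium, Se6 is bonded to the methylene carbon C5, and C5 is bonded to C9, the carbon that carries the cyano group and H9. To reach the products, H9-O7 forms, H9-C9 breaks and C5-Se6 breaks, Se6-O7 drops to a single bond, and C9-C5 rises to a double bond. One molecule goes in and two come out, `C[Se]O` and `C=CC#N`.

How high is the saddle point, and what exactly is being quoted when a height is named? A convention has to be fixed before any value means anything: barriers are counted from the reactant at its lowest located minimum; unless something else is named they are given in electronic energy, in the gas phase, at M06-2X/def2-TZVP//B3LYP-D3(BJ)/def2-SVP. With that settled, the calculation gives a barrier of 18.0 kcal/mol.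

What is still missing from this bare energy? Even at absolute zero every vibration keeps a residual energy, the zero-point energy. At this level, going from electronic energy to electronic energy with zero-point energy lowers the barrier by 3.3 kcal/mol.

Enthalpy adds the thermal energy held in translation, rotation and vibration at the chosen temperature. Here the model says that going from electronic energy to enthalpy lowers the barrier by 3.5 kcal/mol.

Free energy further brings in the entropy, weighted by the temperature. In the harmonic treatment the calculation gives a barrier of 15.1 kcal/mol in free energy (harmonic, 1 atm) above the reactant at its lowest located minimum at M06-2X/def2-TZVP//B3LYP-D3(BJ)/def2-SVP in the gas phase.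

How are soft vibrations to be handled? After Grimme, the entropy of each vibration is a blend of a harmonic oscillator's and a free rotor's, and the softer the vibration, the more of the rotor goes into it; zero-point energy and enthalpy stay harmonic. Treated this way, the level yields a barrier of 14.9 kcal/mol in free energy (low modes after Grimme, 1 atm) above the reactant at its lowest located minimum at M06-2X/def2-TZVP//B3LYP-D3(BJ)/def2-SVP in the gas phase.

The standard state is a further choice, a fixed pressure or a fixed concentration. For the concentration state the calculation gives a barrier of 14.9 kcal/mol in free energy (low modes after Grimme, 1 M) above the reactant at its lowest located minimum at M06-2X/def2-TZVP//B3LYP-D3(BJ)/def2-SVP in the gas phase.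

From where is the climb counted? Starting at the end of the path itself, the model gives a barrier of 18.0 kcal/mol in electronic energy above the minimum at the reactant end of the path at M06-2X/def2-TZVP//B3LYP-D3(BJ)/def2-SVP in the gas phase.

What do other levels make of the same geometry? Side by side, the same saddle point gives a barrier in electronic energy above the reactant at its lowest located minimum of 13.4 kcal/mol at B3LYP-D3(BJ)/def2-SVP, 16.2 kcal/mol at B3LYP-D3(BJ)/def2-TZVP, 14.4 kcal/mol at M06-2X/def2-SVP, 13.4 kcal/mol at PBE0-D3(BJ)/def2-SVP and 18.0 kcal/mol at M06-2X/def2-TZVP.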